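`Oc1ccc([C@H:7]([CH2:1][CH:9]=[CH2:3])[CH:8]=[CH2:4])cc1>>Oc1ccc(/[CH:7]=[CH:8]/[CH2:4][CH2:3][CH:9]=[CH2:1])cc1`

`c1ccc(O[C@H:7]([CH2:1][CH:9]=[CH2:3])[CH:8]=[CH2:4])cc1>>c1ccc(O/[CH:7]=[CH:8]/[CH2:4][CH2:3][CH:9]=[CH2:1])cc1`

The two reactions shown share their class: either one, taken from left to right as drawn, is a Cope rearrangement.

The 4-hydroxyphenyl member and the phenoxy member share one chain of six carbons on the left-hand side, running C3, C9, C1, C7, C8, C4, with a double bond at each end, C3-C9 and C8-C4. C7 is the branch point of that chain, and it carries the varied group. On the right-hand side of each reaction the same six carbons form a chain that runs C7, C8, C4, C3, C9, C1. The bond C3-C4 forms, joining the two ends of the original chain, and the bond C1-C7 breaks. C3-C9 drops to a single bond, as does C8-C4. C7-C8 rises to a double bond, drawn trans, and C9-C1 rises to a double bond. The one change from member to member is the group on C7. In the 4-hydroxyphenyl member a benzene ring is bonded to C7 through a ring carbon, and the hydroxyl group stands further off, on the opposite ring carbon. In the phenoxy member an oxygen atom is bonded to C7, and this oxygen carries a phenyl ring. On both sides of each reaction the group sits on C7, an atom whose bonds change.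

Reactants and products keep the structures optimised at B3LYP-D3(BJ)/def2-SVP, at whichever level their energy is computed; either member's reaction energy is a difference between the reactant and the product, each at its lowest located minimum: right-hand side less left-hand side; the reaction energies compared are electronic ones, for the gas phase; two reaction energies within 1.0 kcal/mol of each other are too close to call; otherwise the more negative one is named as the lower. For the reaction energy at M06-2X/def2-TZVP the calculation returns -4.9 kcal/mol for the 4-hydroxyphenyl member and -1.5 kcal/mol for the phenoxy member: a difference of 3.4 kcal/mol, and the 4-hydroxyphenyl member lies lower. At ωB97M-V/def2-TZVP, -3.7 kcal/mol is computed as the reaction energy of the 4-hydroxyphenyl member, -1.2 kcal/mol as that of the phenoxy member: a difference of 2.5 kcal/mol, and the 4-hydroxyphenyl member lies lower. Subtracting the 4-hydroxyphenyl member's reaction energy from the phenoxy member's gives the energy of a formal exchange: the phenoxy member's reaction forwards, the 4-hydroxyphenyl member's backwards. As the level changes, the 4-hydroxyphenyl member's reaction energy shifts by +1.2 kcal/mol, the phenoxy member's by +0.3 kcal/mol; the difference reads +3.4 kcal/mol at M06-2X/def2-TZVP and +2.5 kcal/mol at ωB97M-V/def2-TZVP and so changes by 0.9 kcal/mol. For 247 pairs from 191 reactions of the class, the median shift of a reaction energy is 0.4 kcal/mol in size, the median change of a difference 0.4 kcal/mol; eight in ten differences change by 0.7 kcal/mol or less; ranking is possible at M06-2X/def2-TZVP for 178 pairs: at ωB97M-V/def2-TZVP the ranking comes out the same in 159, opposite in none, too close to call in 19; that count includes this pair. Given a further pair from this class, the difference at M06-2X/def2-TZVP serves as the estimate at ωB97M-V/def2-TZVP, to within 0.7 kcal/mol eight times out of ten; the ranking is kept in 159 of 178 ranked pairs; single reaction energies are shifted no more than differences in this class: 0.4 kcal/mol against 0.4 kcal/mol in the median; what is measured is the change of level, not the error of either level. Held against that rule, this pair's difference changes by 0.9 kcal/mol, outside the rule's 0.7 kcal/mol; at M06-2X/def2-TZVP as at ωB97M-V/def2-TZVP, the lower reaction energy belongs to the 4-hydroxyphenyl member.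

How often such an estimate holds was counted on some computed cases of the class; for further cases it may hold less often.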